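`C[C:1]#[C:3][CH2:4][N:2]1C[CH2:9]1`

A: Begin with the ring of atoms in which the bonds change. At the saddle point six atoms make it up: C1, C3, C4, N2, C9 and H9. The starting molecule is `C[C:1]#[C:3][CH2:4][N:2]1C[CH2:9]1`.

B: Walk me round it.

A: C1 and C3 are the two alkyne carbons. C3 carries the methylene carbon C4, and C4 hangs on the ring nitrogen N2. C9 is a carbon of the three-membered ring, next to N2, and it bears H9.

B: And what happens to each link?

A: C1-H9 forms and C9-H9 breaks, which moves the hydrogen from the small ring to the alkyne end. C4-N2 breaks, so the molecule falls into two parts. N2-C9 rises to a double bond, C3-C4 rises to a double bond, and C1-C3 drops to a double bond.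

B: Then the products are an allene and a cyclic imine.

A: Yes, `C=C=CC` and `C1=NC1`. The whole change reads `C[C:1]#[C:3][CH2:4][N:2]1C[CH2:9]1>>C[CH:1]=[C:3]=[CH2:4].C1[N:2]=[CH:9]1`.

B: Where does the geometry come from?

A: The saddle point and the minima on both sides were optimised at B3LYP-D3(BJ)/def2-SVP. Every other level is a single point on those structures.

B: Then my questions are plain. How high is the barrier at the geometry's own level? What do the other two levels make of it? Which way does each one move the number, and by how much?

A: The convention comes before any energy: the level is B3LYP-D3(BJ)/def2-SVP in the gas phase and the energies are given in electronic energy, unless something else is named; a barrier is counted from the minimum at the reactant end of the path.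

B: Good. The geometry's own level, then.

A: For this step the calculation gives a 52.8 kcal/mol barrier in electronic energy above the minimum at the reactant end of the path at B3LYP-D3(BJ)/def2-SVP in the gas phase.

B: Now the same name with the dispersion term left off.

A: There the calculation gives a 54.3 kcal/mol barrier in electronic energy above the minimum at the reactant end of the path at B3LYP/def2-SVP//B3LYP-D3(BJ)/def2-SVP in the gas phase.

B: And the third level?

A: The calculation gives a 59.6 kcal/mol barrier in electronic energy above the minimum at the reactant end of the path at ωB97M-V/def2-TZVP//B3LYP-D3(BJ)/def2-SVP in the gas phase.

B: What about the reaction energies, in the same order?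

A: The calculation gives a reaction energy of 24.3 kcal/mol in electronic energy between the minima at the two ends of the path at B3LYP-D3(BJ)/def2-SVP in the gas phase. Next comes a reaction energy of 24.2 kcal/mol in electronic energy between the minima at the two ends of the path at B3LYP/def2-SVP//B3LYP-D3(BJ)/def2-SVP in the gas phase. The third level yields a reaction energy of 24.6 kcal/mol in electronic energy between the minima at the two ends of the path at ωB97M-V/def2-TZVP//B3LYP-D3(BJ)/def2-SVP in the gas phase.

B: Back to the barrier. What are the shifts against the geometry's own level?

A: According to the calculation, going from B3LYP-D3(BJ)/def2-SVP to B3LYP/def2-SVP//B3LYP-D3(BJ)/def2-SVP, in electronic energy in the gas phase, raises the barrier, counted from the minimum at the reactant end of the path, by 1.6 kcal/mol.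

B: And the other one?

A: According to the calculation, going from B3LYP-D3(BJ)/def2-SVP to ωB97M-V/def2-TZVP//B3LYP-D3(BJ)/def2-SVP, in electronic energy in the gas phase, raises the barrier, counted from the minimum at the reactant end of the path, by 6.9 kcal/mol.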